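`C[C:2]([N:9]=[N+:5]=[N-:8])=[CH2:1]`

I start with the ring in which the bonds change. Five atoms take part: C1, C2, N9, N5 and N8. At the saddle point these reacting atoms form a ring of five atoms. The starting molecule is `C[C:2]([N:9]=[N+:5]=[N-:8])=[CH2:1]`. C2 carries a methyl group, the methylene end C1 and the azide chain. The chain runs N9, N5, N8, and N8 is its free end. The product is `C[C:2]1=[N:9][N:5]=[N:8][CH2:1]1`.

I go round the bonds as drawn. C1-N8 forms, and that is the one new bond. C1-C2 drops to a single bond. C2-N9 rises to a double bond. N5-N9 drops to a single bond. Nothing breaks. One molecule goes in and one molecule comes out, so I have a ring closure within a single chain.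

Now I need energies, and I fix the convention once: unless something else is named, an energy here is an electronic energy at B3LYP-D3(BJ)/def2-SVP in the gas phase, and a barrier is counted from the minimum at the reactant end of the path. That is also the level at which the saddle point and the minima on both sides were optimised. Every other level is a single point on those geometries.

How high is the climb at the geometry's own level? The calculation gives a barrier of 35.0 kcal/mol in electronic energy above the minimum at the reactant end of the path at B3LYP-D3(BJ)/def2-SVP in the gas phase. And where does the path end? The calculation gives a reaction energy in electronic energy between the minima at the two ends of the path at B3LYP-D3(BJ)/def2-SVP in the gas phase that comes to -1.5 kcal/mol.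

How much does the number move when the level changes? I begin by taking the dispersion term away. Then the calculation gives a barrier of 35.6 kcal/mol in electronic energy above the minimum at the reactant end of the path at B3LYP/def2-SVP//B3LYP-D3(BJ)/def2-SVP in the gas phase. As for that term, at B3LYP-D3(BJ)/def2-SVP, in electronic energy, the D3(BJ) dispersion term moves the barrier, counted from the minimum at the reactant end of the path, by 0.6 kcal/mol, which counts as about the same. For the two ends of the path it gives a reaction energy in electronic energy between the minima at the two ends of the path at B3LYP/def2-SVP//B3LYP-D3(BJ)/def2-SVP in the gas phase that comes to -1.2 kcal/mol.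

I move on to the next level by name. The calculation gives a barrier of 37.2 kcal/mol in electronic energy above the minimum at the reactant end of the path at M06-2X/def2-TZVP//B3LYP-D3(BJ)/def2-SVP in the gas phase. As a shift, set against B3LYP-D3(BJ)/def2-SVP, M06-2X/def2-TZVP//B3LYP-D3(BJ)/def2-SVP raises the barrier, counted from the minimum at the reactant end of the path, by 2.2 kcal/mol, both in electronic energy in the gas phase. For the ring closure as a whole it gives a reaction energy in electronic energy between the minima at the two ends of the path at M06-2X/def2-TZVP//B3LYP-D3(BJ)/def2-SVP in the gas phase that comes to -6.9 kcal/mol.

One level is left. The calculation gives a barrier of 33.3 kcal/mol in electronic energy above the minimum at the reactant end of the path at ωB97M-V/def2-TZVP//B3LYP-D3(BJ)/def2-SVP in the gas phase. As a shift, set against B3LYP-D3(BJ)/def2-SVP, ωB97M-V/def2-TZVP//B3LYP-D3(BJ)/def2-SVP lowers the barrier, counted from the minimum at the reactant end of the path, by 1.7 kcal/mol, both in electronic energy in the gas phase. For the two ends of the path the calculation gives a reaction energy in electronic energy between the minima at the two ends of the path at ωB97M-V/def2-TZVP//B3LYP-D3(BJ)/def2-SVP in the gas phase that comes to -11.1 kcal/mol.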